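`CC[N+:1](=[CH2:4])[O-:7].COC(=O)CC[C:3]#[CH:5]`

Two bonds are at issue today, C4-C3 and O7-C5, and this is the reaction that contains them: `CC[N+:1](=[CH2:4])[O-:7].COC(=O)CC[C:3]#[CH:5]>>CC[N:1]1[CH2:4][C:3](CCC(=O)OC)=[CH:5][O:7]1`. Both form in this one step, and you will find no bond drawn as breaking. C4-N1 drops to a single bond, and C3-C5 goes from a triple to a double bond. What closes? A ring of five atoms: N1, C4, C3, C5 and O7.

The reactant that stays the same in both cases is `CC[N+:1](=[CH2:4])[O-:7]`, with its methylene carbon C4 and its oxygen O7 both attached to N1. What you change is the alkyne: `COC(=O)CC[C:3]#[CH:5]` in the (methoxycarbonyl)methyl member and `CC(C)OC[C:3]#[CH:5]` in the isopropoxy member.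

Where does the change sit? C3 takes on a new bond, and in both alkynes it carries a methylene. The two members part ways behind that methylene. The (methoxycarbonyl)methyl member continues with a second methylene bearing the ester group, and the isopropoxy member continues with an ether oxygen bearing an isopropyl group. The varied group therefore sits on no reacting atom but on an atom directly bonded to one: it stands one carbon away from C3.

Now put your questions. Does the barrier change? Is C4-C3, at the substituted carbon, any different at the transition state? And what about O7-C5, at the other end of the alkyne? Does the step end in the same place?

Take the barrier to begin with. Unless something else is named, an energy here is an electronic energy at ωB97M-V/def2-TZVP on geometries from B3LYP-D3(BJ)/def2-SVP in the gas phase and a barrier is counted from the separated molecules. In the calculation, from the (methoxycarbonyl)methyl member to the isopropoxy member the barrier in electronic energy above the separated molecules at ωB97M-V/def2-TZVP//B3LYP-D3(BJ)/def2-SVP in the gas phase goes down by 1.2 kcal/mol, from 14.2 kcal/mol to 13.0 kcal/mol.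

Next, turn to the transition state of each member. The bond orders are of Wiberg's kind, in the IAO basis, at B3LYP-D3(BJ)/def2-SVP. The bond to ask about is C4-C3, at the carbon bearing the changed chain; then comes O7-C5, at the terminal alkyne carbon. How long is each, and how much of its change in bond order has it made? In the optimised structures, the two members are about the same in the C4-C3 distance, the O7-C5 distance, the share of its change in bond order that C4-C3 has made and the share of its change in bond order that O7-C5 has made, all at the transition state.

What can you say within one member? For the isopropoxy case, C4-C3 and O7-C5 are about equally far along at the transition state of the isopropoxy member. And where on the path does the saddle point sit? The calculation places it clearly: the transition state is early in both members.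

Now go to the other end of the step, the two ring products `CCN1CC(CCC(=O)OC)=CO1` and `CCN1CC(COC(C)C)=CO1`. Computed from the relaxed molecules, the reaction energy in electronic energy between the separate, relaxed molecules of the two sides at ωB97M-V/def2-TZVP//B3LYP-D3(BJ)/def2-SVP in the gas phase for the isopropoxy member, -51.2 kcal/mol, is lower than that for the (methoxycarbonyl)methyl member, -48.6 kcal/mol.

How does the barrier look at the method that supplied the geometries? Taken there, the barrier in electronic energy above the separated molecules at B3LYP-D3(BJ)/def2-SVP in the gas phase for the (methoxycarbonyl)methyl member, 8.4 kcal/mol, and that for the isopropoxy member, 7.9 kcal/mol, are about the same.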